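The forecaster had before it only the drawn structures, the list of bonds that change, and the question to be answered; no energy, length or bond order from the calculation was available to it. What can be read from the drawing is this: partner A is `[CH2-:1]/[NH+:8]=[N:4]/C`, which bears C1, N4 and N8, and partner B is `[CH2:5]=[CH:3]N`, which bears C3 and C5. In partner A the central N8 bears the formal positive charge and the methylene carbon C1 the formal negative one, while N4 carries a methyl group. In partner B an amino group sits on C3 and C5 is the unsubstituted methylene end. Two new bonds are required: C1-C5 forms and C3-N4 forms, and with N8 these atoms close a ring of five, as written in `C/[N:4]=[NH+:8]/[CH2-:1].N[CH:3]=[CH2:5]>>C[N:4]1[CH:3](N)[CH2:5][CH2:1][NH:8]1`.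

The forecaster reasoned that the negative charge drawn on C1 could equally be placed on N4, so that C1 and N4 would be the two reactive ends of partner A. It thought that the amino group would push electron density onto C5, and that C5 should therefore act as the nucleophilic end. To the forecaster the given pairing of atoms joined that nucleophilic carbon to an electrophilic C1. The forecaster judged partner A a good acceptor and partner B a good donor, so it expected a small orbital gap and a low barrier. It expected C1-C5 to be the shorter contact at the saddle point, and it expected C3-N4 to stay longer because N4 would approach a carbon that already bears a donor nitrogen. The forecaster concluded that a low barrier and a large release of energy should go with an early transition state.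

Geometry comes before energy. According to the calculation the path runs in one stage, and the saddle point shows 2.26 Å for C1-C5 and 2.35 Å for C3-N4 at the transition state. These distances may be set beside a C1-C5 distance of 1.55 Å at the product end of the path and a C3-N4 distance of 1.48 Å. For the electronic description, the charges are IAO charges and the bond orders are of Wiberg's kind, in the IAO basis, at B3LYP-D3(BJ)/def2-SVP. On that footing the bond order of C1-C5 at the transition state, 0.35, is larger than that of C3-N4, 0.26, and the calculation assigns a synchronicity of 0.87 at the transition state. As an overall gauge of bond making, the two forming bonds have made 31% of their change in bond order on average at the transition state. The bonds of the original frameworks appear as C1-N8 with a bond order of 1.36, N4-N8 with a bond order of 1.24 and C3-C5 with a bond order of 1.53.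

Turning to the energies, barriers are counted from the separated molecules; unless something else is named they are given in electronic energy, in the gas phase, at M06-2X/def2-TZVP//B3LYP-D3(BJ)/def2-SVP. The calculation gives a barrier of 7.0 kcal/mol in electronic energy above the separated molecules at M06-2X/def2-TZVP//B3LYP-D3(BJ)/def2-SVP in the gas phase. A decomposition is available at the level of the geometry only: the 9.7 kcal/mol of electronic energy to distort partner A, the 5.2 kcal/mol of electronic energy to distort partner B and the electronic interaction energy of -11.6 kcal/mol between them add up to the barrier of 3.3 kcal/mol in electronic energy above the separated molecules at B3LYP-D3(BJ)/def2-SVP in the gas phase.

The individual items can now be taken in turn. On the height of the barrier, the blind forecast of 9.0 kcal/mol for the barrier in electronic energy above the separated molecules at M06-2X/def2-TZVP//B3LYP-D3(BJ)/def2-SVP in the gas phase came out 2.0 kcal/mol too high, which counts as a hit. On the carbon-carbon contact, the blind forecast of 2.15 Å for C1-C5 at the transition state came out 0.11 Å too short, which counts as a hit. On the carbon-nitrogen contact, the forecast of 2.50 Å for C3-N4 came out 0.15 Å too long, which counts as a hit. On the position of the saddle point along the path, the blind forecast that the transition state would be early holds: the saddle point is early.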